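Start at the single bond between two rings, the part that turns in both of these molecules. In `[cH:7]1[c:8](-[c:6]2[nH:4]c(c[c:2]2C(=O)N)-c2ccnc(N)n2)[c:5]([CH3:1])ccc1`, compound P, that bond is C8-C6, and it joins a benzene ring to a pyrrole ring. In `[c:11]1(C(N(Cc2cc(cc(C(F)(F)F)c2)C(F)(F)F)C)=O)[c:9]([cH:12]cc(N2CCN(C)CC2)n1)-[c:15]1[c:16](ccc[cH:10]1)[CH3:13]`, compound Q, the bond is C15-C9, and it joins a benzene ring to a pyridine ring. The step, each time, is a biaryl-type turn through the plane. Every bond stays in place along the way, and the finish is drawn as the outset is. The structures and energies rest on the neural network potential OrbMol v2. Away from the axis the two drawings part company: compound P carries an aminopyrimidine ring on its pyrrole, while compound Q carries a methylpiperazine ring on its pyridine and a benzyl amide with a pair of trifluoromethyl groups.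

What stands beside each axis? Around C8-C6 of compound P, C7 bears a hydrogen, C5 bears a methyl group, N4 bears a hydrogen and C2 bears an acyl carbon. Next to the axis of compound Q, C10 bears a hydrogen, C16 bears a methyl group, C12 bears a hydrogen and C11 bears an acyl carbon. You can now compare the two sets. The benzene side reads the same in both, and each partner ring has an acyl edge. The difference lies in the ring atom that carries the remaining hydrogen: a nitrogen in the five-membered ring, a carbon in the six-membered one. Follow the methyl group as you turn the bond, for it has to pass one edge of the partner ring while the opposite benzene edge passes the other.

Which atoms meet in compound P? In the flat form of compound P C5 lines up with N4, and C7 with C2. The twist of one ring against the other of compound P reads 2° at the top, against about 60° at the outset and about 65° at the finish. Where C5 of compound P passes N4, H1···H4 closes to 1.92 Å at the top. What does that passage cost? Numbers mean gas-phase electronic energy, counted from the first minimum. Turning the bond takes you over a saddle point 5.6 kcal/mol above the start for compound P. Each barrier comes from one starting conformer only. End minus start of compound P is 0.1 kcal/mol, too little to call one the lower.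

Now walk the same turn in the pyridine case. And which atoms meet in compound Q? At the top C16 of compound Q faces C12 and C10 faces C11. At the outset the twist of one ring against the other of compound Q is about 80°, at the top 2°, at the finish about 65°. On the edge where C16 of compound Q faces C12, the closest contact at the top is H13···H12 at 1.94 Å. Here the turn climbs over a 12.3 kcal/mol barrier for compound Q. The end of compound Q lies 1.0 kcal/mol above the start. The potential was fitted to ωB97M-V in def2-TZVPD. Both profiles, then, rest on the same footing, and you can lay one beside the other. Each molecule has a single computed saddle point here, and more may exist. How do the two barriers compare? Compound P passes over a barrier 6.7 kcal/mol lower than that of compound Q. Keep both drawings in view as you read that gap, the five-membered ring against the six-membered one, with everything each ring carries. These are different molecules, so a gap in barrier need not come from the axis alone.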